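Start with what sits on the reacting atoms in `CS[CH:9]=[C:4]=O.CC(C)(C)OC[CH:5]=[O:7]>>CS[C@H:9]1[C:4](=O)[O:7][C@@H:5]1COC(C)(C)C`. The first partner is a ketene. Its middle carbon, C4, carries two double bonds, one to its own oxygen and one to C9. C9 bears one hydrogen and a sulfur atom, and that sulfur carries a methyl group. The second partner is an aldehyde. C5 bears one hydrogen and a methylene group, and it holds O7 by a double bond. That methylene group is tied through an ether oxygen to a tert-butyl group, so the ether oxygen stands one carbon away from C5. C4 has no group on it beyond its own oxygen, and O7 has no group on it at all.

Now the right-hand side. The product is a four-membered ring of three carbons and one oxygen, a lactone. Going round the ring one meets C9, C4, O7 and C5, and then C9 again. C4 keeps its own oxygen as a carbonyl group, and that carbonyl carbon stands between C9 and O7. The sulfur with its methyl group stays on C9. The methylene group with its ether oxygen and tert-butyl group stays on C5. Each of C9 and C5 now has four different neighbours and is drawn as a stereocentre. Every atom of the two partners is found in the product, and nothing leaves.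

Laying the two sides next to each other gives the changes in bonding. C9-C5 forms between the ketene end and the aldehyde carbon, and C4-O7 forms between the middle carbon of the ketene and the aldehyde oxygen. C9-C4 drops to a single bond, and C5-O7 drops to a single bond. How high is the barrier to this ring closure?

No structure was relaxed in a solvent: each number there rests on single points at the gas-phase geometries and is set against the gas phase; energies are electronic, at B3LYP-D3(BJ)/def2-SVP, the barrier counted from the complex of the two partners; 0.5 kcal/mol or less counts as about the same. For this step the calculation finds a barrier of 21.8 kcal/mol in the gas phase. Acetonitrile lowers the barrier by 1.8 kcal/mol in the conductor-like model and lowers it by 2.1 kcal/mol in SMD. Toluene lowers the barrier by 0.9 kcal/mol in the conductor-like model and lowers it by 0.9 kcal/mol in SMD. Acetonitrile leaves the barrier 0.9 kcal/mol below where toluene leaves it, both in the conductor-like model. By charge is meant the IAO charge. The labelled atoms are C9 and C4 of the ketene and C5 and O7 of the aldehyde: C9-C5 forms, C4-O7 forms, and C9-C4 and C5-O7 each drop to a single bond. At the transition state the labelled atoms bear 0.15 e less charge, signs aside, than at the reactant end of the path. In every 100 steps computed alike whose labelled atoms bear over 0.10 e less charge, signs aside, at the transition state, acetonitrile in the conductor-like model lowers the barrier in 30, raises it in 35 and leaves it about the same in 35: this step belongs to the 30 with the lower barrier; in SMD acetonitrile lowers this step's barrier.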